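A: Start at the reactant end, with `[CH:2]1=[CH:4][C@H:3](c2cccnc2)[O:1]1`. Its small ring holds four atoms: one oxygen and three carbons.

B: Which atoms, by label?

A: O1 is joined to C2 and to C3. C2 carries a double bond to C4, and C4 is joined to C3. C3 bears one hydrogen and the pyridine ring. It is the one stereocentre of the molecule.

B: And where does it go?

A: The reaction as drawn is `c1cncc([C@H:3]2[CH:4]=[CH:2][O:1]2)c1>>c1cncc(/[CH:3]=[CH:4]\[CH:2]=[O:1])c1`. The step drawn here, read from left to right, is a four-electron ring opening of a 2H-oxete.

B: Count the changes for me. What breaks, and what forms?

A: O1-C3 breaks, and that is the one bond lost. No new pair of atoms becomes bonded. O1-C2 rises to a double bond, C4-C3 rises to a double bond, and C2-C4 drops to a single bond.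

B: What does that leave in the drawn product?

A: An open chain. C2 is now an aldehyde carbon, with O1 as its carbonyl oxygen. C3 and C4 share the new double bond, and the pyridine ring stays on C3. The drawing places the pyridine ring and C2 cis across that double bond. None of the bonds inside the pyridine ring changes.

B: What becomes of the stereocentre?

A: C3 is a carbon of a double bond in the drawn product, and the stereocentre is gone.

B: Then the questions are plain. How far does O1-C3 stretch along the way? Where does the transition state lie, and how high is it? In how many stages do the bonds change? What energy separates the two ends?

A: The conventions come in here. The level is B3LYP-D3(BJ)/def2-SVP in the gas phase and the energies are given in electronic energy, unless something else is named; a barrier is counted from the minimum at the reactant end of the path. Also, the charges are IAO charges and the bond orders are of Wiberg's kind, in the IAO basis.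

B: Then follow the bond that breaks. Where do O1 and C3 stand near the start of the stretch?

A: 7% into the stretch of the path in which the bonds change, the electronic energy at B3LYP-D3(BJ)/def2-SVP in the gas phase stands at 4.3 kcal/mol above the minimum at the reactant end of the path; O1-C3 is 1.61 Å long (bond order 0.82).

B: At what place on the path does that bond reach its midpoint?

A: O1-C3 is half changed at 60% of the stretch of the path in which the bonds change.

B: And the top of the climb?

A: The transition state comes at 64% of that stretch. Judged by how far the bond changes have come, the transition state is central.

B: Show me the same pair of atoms at that place, and the height.

A: Look again at the oxygen and C3: 64% into the stretch of the path in which the bonds change, the electronic energy at B3LYP-D3(BJ)/def2-SVP in the gas phase stands at 24.3 kcal/mol above the minimum at the reactant end of the path; O1-C3 is 2.07 Å long (bond order 0.44). The calculation gives the step a barrier of 24.3 kcal/mol in electronic energy above the minimum at the reactant end of the path at B3LYP-D3(BJ)/def2-SVP in the gas phase. Right beside it stands a barrier of 29.5 kcal/mol in electronic energy above the minimum at the reactant end of the path at ωB97M-V/def2-TZVP//B3LYP-D3(BJ)/def2-SVP in the gas phase.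

B: Does the change of the bonds fall into separate stages?

A: Along the path the bonds change in one stage.

B: Past the top, what remains between O1 and C3?

A: 98% into the stretch of the path in which the bonds change, the electronic energy at B3LYP-D3(BJ)/def2-SVP in the gas phase stands at 11.1 kcal/mol above the minimum at the reactant end of the path; O1-C3 is 2.29 Å long (bond order 0.13). The point at 98% of that stretch is not the path's end: its energy stands 42.1 kcal/mol above the minimum at the product end of the path. The step has a -31.0 kcal/mol reaction energy in electronic energy between the minima at the two ends of the path at B3LYP-D3(BJ)/def2-SVP in the gas phase. With the geometries unchanged, a better level, ωB97M-V/def2-TZVP, gives this step a reaction energy of -22.9 kcal/mol.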